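In the diazo ketone `O=[C:8]([CH:2]=[N+:4]=[N-:6])[CH2:3]C(F)F`, C2 carries one hydrogen and the diazo group, bonded through N4 with N6 at its end. C2 is also bonded to the carbonyl carbon C8, and C8 carries the methylene carbon C3, which bears the difluoromethyl group. The step as drawn is `O=[C:8]([CH:2]=[N+:4]=[N-:6])[CH2:3]C(F)F>>[N:6]#[N:4].O=[C:8]=[CH:2][CH2:3]C(F)F`. As drawn, from left to right, this step is a Wolff rearrangement. The product side holds two molecules. `[N:6]#[N:4]` is dinitrogen, made up of N4 and N6, and `O=[C:8]=[CH:2][CH2:3]C(F)F` is a ketene, in which C8 keeps its double bond to oxygen. The C3-C2 bond is new on this side. The C3-C8 bond is lost, and C3 passes from C8 to C2 with its difluoromethyl group. The C2-N4 bond is lost as well. C8-C2 rises to a double bond. N4-N6, a double bond in the reactant, is a triple bond in dinitrogen. The formal charges on N4 and N6, positive and negative in the reactant, are absent from both products. Both levels are run on one set of geometries, from B3LYP-D3(BJ)/def2-SVP; the comparison is of electronic energies in the gas phase; reaction energies are differences between the separate, relaxed molecules of the two sides. From M06-2X/def2-TZVP to ωB97M-V/def2-TZVP this step's reaction energy goes from -32.5 kcal/mol to -33.7 kcal/mol; that is a shift of -1.2 kcal/mol. Among the 110 steps counted for this class, the shift has its median at -1.4 kcal/mol; -1.6 kcal/mol to -1.2 kcal/mol holds eight of ten; this step, one of those counted, lies at the upper end of that span. For a further step of this class, the reaction energy at ωB97M-V/def2-TZVP is estimated as the one at M06-2X/def2-TZVP less 1.4 kcal/mol; the margin is 0.2 kcal/mol (how far the span above reaches from its median); that margin is on the change of level alone. On this step: -32.5 kcal/mol less 1.4 kcal/mol gives -33.9 kcal/mol, against -33.7 kcal/mol at ωB97M-V/def2-TZVP, a gap of 0.2 kcal/mol, inside the margin.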